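Study notes; the groups on the reacting atoms come first. The drawing: `C[N+:8](=[CH2:6])[N-:4]C(=O)C(F)(F)F.N#CC[CH:7]=[CH2:5]>>C[N:8]1[CH2:6][CH2:5][C@@H:7](CC#N)[N:4]1C(=O)C(F)(F)F`.

As drawn, from left to right, this step is a 1,3-dipolar cycloaddition of an azomethine imine to an alkene.

In the azomethine imine `C[N+:8](=[CH2:6])[N-:4]C(=O)C(F)(F)F` the reacting ends are C6 and N4, and N8 stands between them. C6 is a methylene carbon with two hydrogens, joined by a double bond to N8. N8 carries the formal plus charge and a methyl group. N4 carries the formal minus charge and a trifluoroacetyl group, attached through its carbonyl carbon, which has the trifluoromethyl group as its neighbour. In the alkene `N#CC[CH:7]=[CH2:5]` the reacting atoms are the two alkene carbons. C5 is the terminal methylene end. C7 bears one hydrogen and a cyanomethyl group, with a methylene carbon between C7 and the cyano group.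

Two bonds form in this step: C6-C5 joins the methylene end of the azomethine imine to the methylene end of the alkene, and N4-C7 joins the acylated nitrogen to the substituted alkene carbon. C6-N8 drops to a single bond, and C5-C7 drops to a single bond. The product `C[N:8]1[CH2:6][CH2:5][C@@H:7](CC#N)[N:4]1C(=O)C(F)(F)F` holds a new five-membered ring of N8, C6, C5, C7 and N4, carries no formal charge on either nitrogen, and has a stereocentre at C7.

Gas phase, electronic energies, barriers from the separated molecules; the geometries come from B3LYP-D3(BJ)/def2-SVP. The transition state computed for this step is the endo one; the exo one lies lower in energy.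

At B3LYP-D3(BJ)/def2-SVP this step's barrier is 2.6 kcal/mol, at B3LYP-D3(BJ)/def2-TZVP 8.3 kcal/mol: a move by +5.7 kcal/mol.

For that change the class's median is +4.9 kcal/mol over 339 steps computed alike; eight of ten lie between +3.8 kcal/mol and +6.1 kcal/mol; this step lies inside that span.

For a next step computed alike, put the B3LYP-D3(BJ)/def2-TZVP barrier at the B3LYP-D3(BJ)/def2-SVP barrier plus the class's median, allowance 1.2 kcal/mol: eight of ten or more of the steps counted came within the allowance.

The bare distance between this step's two barriers is 5.7 kcal/mol; once the median is added the distance is 0.8 kcal/mol (the sum: 7.5 kcal/mol): within the allowance.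

This step is itself among the 339 steps counted.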